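Which bonds change when these two molecules meet, and how high is the climb?

Let us take it patiently and start at the reactant end of the path, where every bond stands as drawn. The reaction is `Cc1ccc([Se:2]C)cc1.C[C:5](=[O:3])[O:4][OH:9]>>Cc1ccc([Se@@:2](C)=[O:9])cc1.C[C:5]([OH:3])=[O:4]`. The step drawn here, read from left to right, is an oxidation of a selenide to the selenoxide by a peracid.

Read the left side atom by atom. Se2 carries two groups: a methyl group and a six-membered ring, and that ring bears a methyl group of its own. In the other molecule a chain runs from C5 through O4 to O9, and O9 ends in H9. C5 also holds a methyl group and, by a double bond, O3.

Now read the right side. The ring and the methyl groups are drawn as before, but O9 now stands on Se2, and the former H9 now stands on O3. Two bonds are new: Se2-O9 forms, H9-O3 forms. Two bonds go: O9-H9 breaks, O9-O4 breaks. In the same step C5-O3 drops to a single bond, and O4-C5 rises to a double bond.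

We need two conventions for what comes next. For the numbers, energies are given in electronic energy at B3LYP-D3(BJ)/def2-SVP in the gas phase and a barrier is counted from the complex of the two partners, unless something else is named. For the bonds, the bond orders are of Wiberg's kind, in the IAO basis.

Keep your eye on O9, which stands in three of the four bonds named, and on H9-O3. 24% into the stretch of the path in which the bonds change, the electronic energy at B3LYP-D3(BJ)/def2-SVP in the gas phase stands at 11.5 kcal/mol above the complex of the two partners; Se2-O9 is 2.43 Å long (bond order 0.27), H9-O3 is 1.75 Å long (0.11), O9-H9 is 1.00 Å long (0.75), O9-O4 is 1.65 Å long (0.70).

Where does the transition state lie? The transition state is reached at 36% of the stretch of the path in which the bonds change. How high is that point? The calculation gives a barrier of 12.2 kcal/mol above the complex of the two partners, in electronic energy at B3LYP-D3(BJ)/def2-SVP in the gas phase. Beside it stands a barrier of 20.2 kcal/mol above the complex of the two partners, in electronic energy at ωB97M-V/def2-TZVP//B3LYP-D3(BJ)/def2-SVP in the gas phase.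

How far have the bond changes come there? Judged by how far the bond changes have come at the transition state, 23% on average (under 40% early, over 60% late), the transition state is early; the per cent of the stretch says where it lies on the way, which is another measure. And at the transition state itself, how do Se2-O9 and O9-O4 each stand against O9-H9? Se2-O9 is further along than O9-H9 at the transition state, and at the transition state, O9-H9 is less advanced than O9-O4.

Do the bonds change together or one after the other? Along the path O9-O4 changes before O9-H9, and along the path Se2-O9 changes before O9-H9. The path runs in one stage.

O9-H9 and H9-O3 both hold H9. How do these two run against each other? Along the path H9-O3 and O9-H9 change together.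

Now turn to H9, drawn on O9 on the left and on O3 on the right. 100% into the stretch of the path in which the bonds change, the electronic energy at B3LYP-D3(BJ)/def2-SVP in the gas phase stands at 12.5 kcal/mol below the complex of the two partners; Se2-O9 is 1.78 Å long (bond order 1.05), H9-O3 is 1.08 Å long (0.62), O9-H9 is 1.48 Å long (0.24), O9-O4 is 2.35 Å long (0.04). From the point at 100% of that stretch the energy has 23.2 kcal/mol yet to fall to the minimum at the product end of the path. In the calculation, the path as a whole shows a reaction energy that comes to -35.7 kcal/mol between the minima at the two ends of the path, in electronic energy at B3LYP-D3(BJ)/def2-SVP in the gas phase.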